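The forecaster could see the structures, the bonds that change, the level and the medium, and it could see no number of the calculation. Let us stand where it stood and put the step on the board as drawn: `CO[C:9]1=[C:2](OC)[CH2:4][C:1](=O)[O:8][CH2:7]1>>CO[C:9]([C:2](OC)=[CH2:4])=[CH2:7].O=[C:1]=[O:8]`.

The step drawn here, read from left to right, is a retro-hetero-Diels-Alder loss of carbon dioxide from a 3,6-dihydro-2-pyranone to a diene.

We go slowly and read the drawing. The reactant is a six-membered ring with one oxygen in it. Going round it we meet C9, C2, C4, C1, O8 and C7. C4 and C7 are the two ring methylene carbons, C1 carries the carbonyl oxygen, and C2 and C9 share the ring double bond. A methoxy group sits on each of C9 and C2, and neither group has an atom in a bond that changes. Two bonds break, C4-C1 and C7-O8. C1 departs with O8 and the carbonyl oxygen as carbon dioxide, and O8-C1 rises to a double bond. On the carbon side, C4-C2 and C9-C7 rise to double bonds while C2-C9 drops to a single bond. What stays behind is the diene, with its methylene ends at C4 and C7.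

Now we follow the forecaster. The forecaster reasoned that two strong sigma bonds would have to lengthen before the very stable linear dioxide and the conjugated diene would repay the cost. It thought the two methoxy groups would soften that cost only modestly. From there the forecaster inferred a figure for the barrier. The forecaster pictured both breaking bonds stretched partway to separation. It expected a distance for each bond, with C7-O8 the shorter of the two. The forecaster concluded that a strongly downhill product side and bonds stretched partway should make the transition state central.

Now we turn to the optimised structures, and we take the distances one bond at a time. We begin with the carbon-carbon bond, where the calculation has a C4-C1 distance of 1.52 Å at the reactant end of the path and a C4-C1 distance of 1.64 Å at the transition state. The forecast of 2.30 Å for C4-C1 is 0.66 Å longer than the calculated value.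

Across the ring sits the carbon-oxygen bond, with a C7-O8 distance of 1.42 Å at the reactant end of the path and a C7-O8 distance of 2.12 Å at the transition state. As for this distance, the forecast of 2.05 Å for C7-O8 is 0.07 Å shorter than the calculated value and counts as a hit.

For how far each bond has come we use one yardstick: by bond order is meant the Wiberg bond order in the IAO basis, by charge the IAO charge, at B3LYP-D3(BJ)/def2-SVP. The breaking pair stands at a bond order of 0.77 for C4-C1 at the transition state and a bond order of 0.32 for C7-O8. The carbon skeleton of the diene carries a bond order of 1.13 for C4-C2 and a bond order of 1.42 for C9-C7. The departing carbon dioxide unit carries a bond order of 1.42 for O8-C1, and the ring double bond carries a bond order of 1.29 for C2-C9.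

Let us turn those into progress along the path. C4-C1 stands at 19% of its change in bond order, and C7-O8 stands at 66% of its change in bond order. The path runs in one stage, and along the path C4-C1 lags behind C7-O8. The two breaking bonds have made 43% of their change in bond order on average at the transition state, with a synchronicity of 0.45 at the transition state. The blind forecast that the transition state would be central holds: the transition state is central.

That leaves the energies, and we fix the convention on the board. The level is M06-2X/def2-TZVP//B3LYP-D3(BJ)/def2-SVP in the gas phase and the energies are given in electronic energy with zero-point energy, unless something else is named; a barrier is counted from the reactant at its lowest located minimum. For the overall change the calculation has a -10.9 kcal/mol reaction energy in electronic energy with zero-point energy between the separate, relaxed molecules of the two sides at M06-2X/def2-TZVP//B3LYP-D3(BJ)/def2-SVP in the gas phase. The climb comes out as a 36.3 kcal/mol barrier in electronic energy with zero-point energy above the reactant at its lowest located minimum at M06-2X/def2-TZVP//B3LYP-D3(BJ)/def2-SVP in the gas phase. The blind forecast of 36.0 kcal/mol for the barrier in electronic energy with zero-point energy above the reactant at its lowest located minimum at M06-2X/def2-TZVP//B3LYP-D3(BJ)/def2-SVP in the gas phase lies 0.3 kcal/mol under the calculated value and counts as a hit.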